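The first thought on seeing the structures would be of the short ether tether that links the two reacting parts. The reaction as drawn is `FC(F)(F)/[C:4]([CH:2]=[CH2:8])=[CH:1]\COC/[CH:5]=[CH:9]/C(F)(F)F>>FC(F)(F)[C:4]1=[CH:2][CH2:8][C@H:9](C(F)(F)F)[C@H:5]2COC[C@@H:1]12`. As drawn, from left to right, this step is an intramolecular Diels-Alder reaction. In the reactant, C1 carries one end of the tether and is double-bonded to C4. C4 bears a trifluoromethyl group and is joined to C2, and C2 is double-bonded to the methylene end C8. The other end of the tether sits on C5, which is double-bonded to C9, and C9 bears the second trifluoromethyl group. The tether itself runs through two methylene carbons and one oxygen. Two bonds form, C8-C9 and C1-C5. C2-C4 rises to a double bond, while C8-C2, C4-C1 and C9-C5 each drop to a single bond. The product as drawn holds a six-membered carbon ring fused to a five-membered ring that contains the ether oxygen.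

The forecaster reasoned that the tether would hold C1 close to C5. It expected C1-C5 to be the shorter of the two new bonds at the transition state. The forecaster thought C8-C9 would stay the longer bond at that point because of the trifluoromethyl group on C9. For the barrier, the forecaster reasoned that the trifluoromethyl group on C9 would activate the C9-C5 double bond. It reasoned that the trifluoromethyl group on C4 would deactivate the four-carbon unit. It expected the tether to cost energy in folding. The forecaster inferred a barrier from the balance of these three effects. As to the look of the saddle point, the forecaster judged that both forming bonds would be short of their final lengths and far from complete. It expected the four-carbon unit and the C9-C5 double bond to keep much of their planarity. It concluded that the transition state would sit centrally along the path.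

The computed path passes through a saddle point at which the ring fusion is cis. The optimised structure has a C8-C9 distance of 2.32 Å at the transition state. The forecast of 2.40 Å for C8-C9 came out 0.08 Å too long, which counts as a hit. For the bond between the two carbons that carry the tether, the computed structure has a C1-C5 distance of 2.27 Å. The forecast of 2.15 Å for C1-C5 came out 0.12 Å too short, which counts as a hit. C8-C9 at the transition state, 2.32 Å, is longer than C1-C5, 2.27 Å. For comparison, the computed product has a C8-C9 distance of 1.53 Å at the product end of the path and a C1-C5 distance of 1.56 Å.

How far have the bonds come at the saddle point? The charges are IAO charges and the bond orders are of Wiberg's kind, in the IAO basis, at B3LYP-D3(BJ)/def2-SVP. The two new bonds appear as C8-C9 with a bond order of 0.32 at the transition state and C1-C5 with a bond order of 0.31. The three bonds drawn double in the reactant that end up single appear as C8-C2 with a bond order of 1.54, C4-C1 with a bond order of 1.47 and C9-C5 with a bond order of 1.51. The bond between the two inner carbons of the four-carbon unit has C2-C4 with a bond order of 1.33. Along the path C8-C9 and C1-C5 change together, and along the path the bonds change in one stage. C8-C9 and C1-C5 are about equally far along at the transition state. The two forming bonds have made 32% of their change in bond order on average at the transition state. The blind forecast that the transition state would be central does not hold: the saddle point is early.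

Energy is the remaining question. Unless something else is named, an energy here is an electronic energy at ωB97M-V/def2-TZVP on geometries from B3LYP-D3(BJ)/def2-SVP in the gas phase, and a barrier is counted from the minimum at the reactant end of the path. Over the whole step the calculation gives a reaction energy in electronic energy between the minima at the two ends of the path at ωB97M-V/def2-TZVP//B3LYP-D3(BJ)/def2-SVP in the gas phase that comes to -48.1 kcal/mol. The climb to the saddle point appears as a barrier of 23.0 kcal/mol in electronic energy above the minimum at the reactant end of the path at ωB97M-V/def2-TZVP//B3LYP-D3(BJ)/def2-SVP in the gas phase. The blind forecast of 27.0 kcal/mol for the barrier in electronic energy above the minimum at the reactant end of the path at ωB97M-V/def2-TZVP//B3LYP-D3(BJ)/def2-SVP in the gas phase came out 4.0 kcal/mol too high.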